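Notes to self on this step: `CC(C)(C)O[C:4]#[C:3][CH2:9][O:8][CH:2]=[CH2:5]>>CC(C)(C)O[C:4]([CH2:5][CH:2]=[O:8])=[C:3]=[CH2:9]`. The step drawn here, read from left to right, is a propargyl Claisen-type [3,3]-sigmatropic rearrangement to an allene.

Bonds to make and break: C5-C4 forms and O8-C9 breaks. The left side, `[CH2:5]=[CH:2][O:8][CH2:9][C:3]#[C:4]OC(C)(C)C`, is an open-chain ether hinged at O8. On one side O8 carries a vinyl group, with one hydrogen on C2 and two on the terminal carbon C5. On the other side it carries the methylene C9, which is attached to the alkyne C3-C4. C4 bears a tert-butoxy group through its oxygen. The right side, `[CH2:9]=[C:3]=[C:4]([CH2:5][CH:2]=[O:8])OC(C)(C)C`, is an open-chain allene with an aldehyde on a side arm. C3 is the central allene carbon, between the terminal methylene C9 and the substituted end C4. C4 bears the tert-butoxy group and the methylene C5, and C5 is attached to the aldehyde carbon C2, with O8 as the carbonyl oxygen. C2-O8 rises to a double bond, C9-C3 rises to a double bond, and C5-C2 drops to a single bond. C3-C4 is triple on the left and double on the right. At the transition state the reacting atoms form a ring of six: C5, C2, O8, C9, C3 and C4.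

All energies are electronic energies in the gas phase; both levels are run on one set of geometries, from B3LYP-D3(BJ)/def2-SVP; a reaction energy is the difference between the reactant and the product, each at its lowest located minimum. At M06-2X/def2-TZVP this step's reaction energy is -19.6 kcal/mol; at ωB97M-V/def2-TZVP it is -23.8 kcal/mol; that is a shift of -4.2 kcal/mol. Within the class, over 197 counted steps, shifts run from -3.8 kcal/mol to -2.7 kcal/mol in eight cases of ten, with a median of -3.1 kcal/mol; this step, one of those counted, lies under that span. With a further step of this class in hand, take 3.1 kcal/mol off its reaction energy at M06-2X/def2-TZVP to estimate the one at ωB97M-V/def2-TZVP, give or take 0.7 kcal/mol (how far the span above reaches from its median); that margin is on the change of level alone. Worked on this step, -19.6 kcal/mol less 3.1 kcal/mol makes -22.7 kcal/mol; the calculation at ωB97M-V/def2-TZVP has -23.8 kcal/mol, a gap of 1.1 kcal/mol, outside the margin.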